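`CC[C:2]#[N+:9][CH2-:4].COC[C:1]#[CH:3]>>CC[C:2]1=[N:9][CH2:4][C:1](COC)=[CH:3]1`

`[CH:2]#[N+:9][CH2-:4].COC[C:1]#[CH:3]>>COC[C:1]1=[CH:3][CH:2]=[N:9][CH2:4]1`

As drawn, from left to right, either reaction is a 1,3-dipolar cycloaddition of a nitrile ylide to an alkyne.

The single change: the ethyl member carries an ethyl group on C2 where the hydrogen member carries a hydrogen. The rest of the two drawings is the same. C2 is the nitrile carbon of the ylide, triple-bonded to N9, which has the formal plus charge; N9 in turn holds the methylene end C4, with the formal minus charge. The partner in both members is methyl propargyl ether, a terminal alkyne: C3 bears a hydrogen and C1 bears the methoxymethyl group. Two bonds form, C2-C3 and C4-C1, and no bond is drawn as breaking. C3-C1 drops to a double bond, and the carbon-nitrogen triple bond of the ylide is drawn as a double bond in the ring. The changed group sits directly on an atom that gains a bond: C2, one end of the new C2-C3 bond. Each product is a neutral five-membered ring with one nitrogen and two double bonds. That ring runs C2, C3, C1, C4, N9 and back to C2, with the methoxymethyl group on C1 and the ethyl group or the hydrogen still on C2.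

Gaps of 1.0 kcal/mol or less are left uncalled; the numbers compared are electronic energies at B3LYP-D3(BJ)/def2-SVP; both members' barriers are counted from the separated molecules; one set of geometries, from the gas phase, serves both media. The barriers in the gas phase are 3.7 kcal/mol for the ethyl member and 5.4 kcal/mol for the hydrogen member; the gap is 1.7 kcal/mol, and the lower barrier is the ethyl member's. In a conductor-like polarizable continuum model of toluene the calculation gives 4.4 kcal/mol for the ethyl member and 6.3 kcal/mol for the hydrogen member: the ethyl member has the lower barrier, by 1.9 kcal/mol. Set against the gas phase, the conductor-like model of toluene moves the ethyl member's barrier by +0.7 kcal/mol and the hydrogen member's by +0.9 kcal/mol; the gap, the hydrogen member's barrier less the ethyl member's, goes from +1.7 kcal/mol to +1.9 kcal/mol: a move of 0.2 kcal/mol. Over 260 counted pairs, made of 262 reactions of this class, a single barrier moves by a median of 1.0 kcal/mol, the gap of a pair by a median of 0.2 kcal/mol, signs left aside; eight of ten gaps stay within 0.4 kcal/mol; of the 177 pairs with a called gap in the gas phase the order is the same in the conductor-like model of toluene for 168, the other way round for none and too close to call for 9; this pair is one of those counted. When a further pair of the class is taken up, the gap in the conductor-like model of toluene is usually found within 0.4 kcal/mol of the gap in the gas phase; a single barrier is another matter: its median move, 1.0 kcal/mol, is at least twice the gap's, 0.2 kcal/mol; how true the continuum model is lies outside these numbers. For this pair the gap's move is 0.2 kcal/mol: within the 0.4 kcal/mol that covers eight cases of ten; and the order stands: the lower barrier is the ethyl member's in the gas phase and in the conductor-like model of toluene.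

How often such an estimate holds was counted on some computed cases of the class; for further cases it may hold less often.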